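In the reaction `C[C:6]([O:3][CH2:9][C:7](c1ccco1)=[CH2:4])=[S:2]>>C[C:6](=[O:3])[S:2][CH2:4][C:7](c1ccco1)=[CH2:9]`, C6 carries a methyl group and is bound to S2 by a double bond and to O3 by a single bond. O3 is bonded to the methylene carbon C9, and C9 to C7. C7 carries a furan ring and is joined by a double bond to the methylene carbon C4. In the drawn product, S2-C4 is a new bond and O3-C9 is lost. C6-O3 rises to a double bond and S2-C6 drops to a single bond. C9-C7 rises to a double bond and C7-C4 drops to a single bond.

As drawn, from left to right, this step is a concerted [3,3] rearrangement of an O-allylic thiono compound to the S-allylic thiolo compound.

At the saddle point the reacting atoms form a ring of six atoms, in the chair shape. That saddle point and the minima on both sides were optimised at B3LYP-D3(BJ)/def2-SVP, and each further level here is a single point on those geometries. How high is the barrier at the geometry's own level? What barrier does each single-point level give for this same saddle point? And how far does each of those numbers stand from the one at the geometry's own level?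

The level here is B3LYP-D3(BJ)/def2-SVP in the gas phase and the kind of energy electronic energy, save where another is named; a barrier is measured from the reactant at its lowest located minimum.

The geometry's own level returns a 30.7 kcal/mol barrier at B3LYP-D3(BJ)/def2-SVP in the gas phase, in electronic energy, above the reactant at its lowest located minimum. The first single point yields a 37.4 kcal/mol barrier at M06-2X/6-31G(d)//B3LYP-D3(BJ)/def2-SVP in the gas phase, in electronic energy, above the reactant at its lowest located minimum. The second yields a 35.9 kcal/mol barrier at M06-2X/6-311+G(d,p)//B3LYP-D3(BJ)/def2-SVP in the gas phase, in electronic energy, above the reactant at its lowest located minimum. A third single point comes out with a 35.9 kcal/mol barrier at ωB97X-D/def2-TZVP//B3LYP-D3(BJ)/def2-SVP in the gas phase, in electronic energy, above the reactant at its lowest located minimum. The calculation closes the series with a 35.7 kcal/mol barrier at ωB97M-V/def2-TZVP//B3LYP-D3(BJ)/def2-SVP in the gas phase, in electronic energy, above the reactant at its lowest located minimum.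

Now the reaction energies, level by level, in the same sequence. For the step as a whole, the geometry's own level has a -13.4 kcal/mol reaction energy at B3LYP-D3(BJ)/def2-SVP in the gas phase, in electronic energy, between the reactant and the product, each at its lowest located minimum. Next stand a -10.6 kcal/mol reaction energy at M06-2X/6-31G(d)//B3LYP-D3(BJ)/def2-SVP in the gas phase, in electronic energy, between the reactant and the product, each at its lowest located minimum and a -12.4 kcal/mol reaction energy at M06-2X/6-311+G(d,p)//B3LYP-D3(BJ)/def2-SVP in the gas phase, in electronic energy, between the reactant and the product, each at its lowest located minimum. The remaining two are a -14.4 kcal/mol reaction energy at ωB97X-D/def2-TZVP//B3LYP-D3(BJ)/def2-SVP in the gas phase, in electronic energy, between the reactant and the product, each at its lowest located minimum and a -13.8 kcal/mol reaction energy at ωB97M-V/def2-TZVP//B3LYP-D3(BJ)/def2-SVP in the gas phase, in electronic energy, between the reactant and the product, each at its lowest located minimum.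

Each single-point barrier can now be set against the barrier at the geometry's own level. In the first case, with B3LYP-D3(BJ)/def2-SVP as the reference, M06-2X/6-31G(d)//B3LYP-D3(BJ)/def2-SVP gives a barrier, counted from the reactant at its lowest located minimum, that is 6.7 kcal/mol higher, in electronic energy in the gas phase. In the second case, with B3LYP-D3(BJ)/def2-SVP as the reference, M06-2X/6-311+G(d,p)//B3LYP-D3(BJ)/def2-SVP gives a barrier, counted from the reactant at its lowest located minimum, that is 5.2 kcal/mol higher, in electronic energy in the gas phase. In the third case, with B3LYP-D3(BJ)/def2-SVP as the reference, ωB97X-D/def2-TZVP//B3LYP-D3(BJ)/def2-SVP gives a barrier, counted from the reactant at its lowest located minimum, that is 5.2 kcal/mol higher, in electronic energy in the gas phase. Finally, with B3LYP-D3(BJ)/def2-SVP as the reference, ωB97M-V/def2-TZVP//B3LYP-D3(BJ)/def2-SVP gives a barrier, counted from the reactant at its lowest located minimum, that is 5.0 kcal/mol higher, in electronic energy in the gas phase.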